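`CCC/[C:9](C)=[S+:7]/[O-:6].c1coc([C:1]#[CH:4])c1`

The reactant `CCC/[C:9](C)=[S+:7]/[O-:6]` carries a methyl and a propyl group on C9, which is bonded to S7, and S7 is bonded to O6. Its partner is a terminal alkyne whose inner carbon C1 bears the group that varies: a 2-furyl ring in `[CH:4]#[C:1]c1ccco1` and an isopropyl group in `[CH:4]#[C:1]C(C)C`. Two bonds form, C9-C1 and O6-C4, and a five-membered ring closes that holds S7. C9-S7 drops to a single bond, and C1-C4 drops from a triple to a double bond. The varied group thus sits on C1, an atom that gains a bond to C9.

The forecaster reasoned that the 2-furyl ring would extend conjugation over the triple bond and narrow the orbital gap to the other reactant. It reasoned that this conjugation should spread out whatever density or deficiency builds up at C1 as C9-C1 forms. An isopropyl group would offer no such help, and it would push against the groups on C9 as that bond forms. The forecaster judged conjugation to be the larger part of the effect. The forecaster concluded that the 2-furyl member would have the lower barrier, and it guessed a size for the gap.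

What follows is electronic energy at ωB97M-V/def2-TZVP on geometries from B3LYP-D3(BJ)/def2-SVP in the gas phase wherever nothing else is named, with each barrier counted from the separated molecules. The blind forecast that the 2-furyl member would have the lower barrier holds: the barrier in electronic energy above the separated molecules at ωB97M-V/def2-TZVP//B3LYP-D3(BJ)/def2-SVP in the gas phase for the isopropyl member, 26.1 kcal/mol, is higher than that for the 2-furyl member, 23.6 kcal/mol. On the size of the gap, the blind forecast of 3.0 kcal/mol for the gap by which the 2-furyl member would lie below the other, both barriers taken in electronic energy above the separated molecules at ωB97M-V/def2-TZVP//B3LYP-D3(BJ)/def2-SVP in the gas phase, came out 0.5 kcal/mol too large, which counts as a hit. In the calculation, the barrier in electronic energy above the separated molecules at ωB97M-V/def2-TZVP//B3LYP-D3(BJ)/def2-SVP in the gas phase of the 2-furyl member lies 2.5 kcal/mol below that of the isopropyl member. Beside that value, the barrier in electronic energy above the separated molecules at B3LYP-D3(BJ)/def2-SVP in the gas phase for the 2-furyl member, 12.9 kcal/mol, is lower than that for the isopropyl member, 15.9 kcal/mol.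

In the look at each transition state that comes next, charges are IAO charges and bond orders are Wiberg bond orders in the IAO basis, at B3LYP-D3(BJ)/def2-SVP. The new bond that touches the varied group directly is C9-C1. The share of its change in bond order that C9-C1 has made at the transition state of the isopropyl member, 32%, is larger than that at the transition state of the 2-furyl member, 26%. The other new bond, O6-C4, lies at the end of the alkyne that carries hydrogen; C9 is the carbon with the methyl and propyl groups. The two members are about the same in the share of its change in bond order that O6-C4 has made and the charge on C9, all at the transition state. Within the isopropyl member, C9-C1 and O6-C4 are about equally far along at the transition state of the isopropyl member. Along the reaction path, the transition state is early in both members. Computed for the closed rings, the reaction energy in electronic energy between the separate, relaxed molecules of the two sides at ωB97M-V/def2-TZVP//B3LYP-D3(BJ)/def2-SVP in the gas phase for the 2-furyl member, -49.7 kcal/mol, is lower than that for the isopropyl member, -45.3 kcal/mol.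

Two reacting atoms remain to be compared at the transition state, O6 and C4, the pair joined by the new carbon-oxygen bond. At the oxygen end, the charge on O6 at the transition state of the isopropyl member, -0.69 e, is more negative than that at the transition state of the 2-furyl member, -0.66 e. At the terminal carbon, the charge on C4 at the transition state of the isopropyl member, -0.14 e, is more negative than that at the transition state of the 2-furyl member, -0.08 e. Does the charge on C4 at the transition state go along with the barrier in this pair? In this pair the lower barrier in electronic energy above the separated molecules at ωB97M-V/def2-TZVP//B3LYP-D3(BJ)/def2-SVP in the gas phase goes with the less negative charge on C4 at the transition state.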